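`[CH3:8][OH:6].C[C:4](C)=[N:5]c1ccc(C#N)cc1>>[CH2:8]=[O:6].C[CH:4](C)[NH:5]c1ccc(C#N)cc1`

`[CH3:8][OH:6].C[C:4](C)=[N:5]c1ccc(Br)cc1>>[CH2:8]=[O:6].C[CH:4](C)[NH:5]c1ccc(Br)cc1`

The pair shown is made of two reactions of a single class: from left to right as drawn, an uncatalysed transfer of two hydrogens from an alcohol to an imine each time.

Methanol stands on the left-hand side of both the 4-cyanophenyl member and the 4-bromophenyl member, and formaldehyde stands on the right-hand side of both. In methanol, H8 is bonded to C8 and H6 to O6. Its partner on the left-hand side is an imine, with a double bond between C4 and N5, two methyl groups on C4 and an aryl group on N5. The partner of formaldehyde on the right-hand side is a secondary amine. In both members, the right-hand side has the new bonds H8-C4 and H6-N5, and H8-C8 and O6-H6 are gone. C8-O6 rises to a double bond, and C4-N5 drops to a single bond. The one group that differs is the aryl group on N5: 4-cyanophenyl in the 4-cyanophenyl member, 4-bromophenyl in the 4-bromophenyl member. It stands on N5 on each side, in the imine on the left and in the amine on the right, and N5 is an atom whose bonds change. The cyano group and the bromine atom, the parts of the two aryl groups that differ, lie further off, at the ring position para to N5.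

Reactants and products keep the structures optimised at B3LYP-D3(BJ)/def2-SVP, at whichever level their energy is computed; both reaction energies are defined alike: the difference between the separate, relaxed molecules of the two sides, with the left-hand side subtracted; only the level changes; the reaction energies stay electronic and in the gas phase; which member has the lower, that is the more negative, reaction energy is said only for differences above 1.0 kcal/mol.

The 4-cyanophenyl member's reaction energy at B3LYP/def2-SVP amounts to -3.1 kcal/mol, the 4-bromophenyl member's to -1.7 kcal/mol, so that the 4-cyanophenyl member lies 1.4 kcal/mol lower.

At B3LYP-D3(BJ)/def2-SVP, -3.9 kcal/mol is computed as the reaction energy of the 4-cyanophenyl member, -2.6 kcal/mol as that of the 4-bromophenyl member; the 4-cyanophenyl member's reaction energy is the lower of the two, by 1.3 kcal/mol.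

Run the 4-bromophenyl member's reaction forwards and the 4-cyanophenyl member's backwards, on paper: the energy of that exchange is the 4-bromophenyl member's reaction energy less the 4-cyanophenyl member's.

The 4-cyanophenyl member's reaction energy shifts by -0.8 kcal/mol between B3LYP/def2-SVP and B3LYP-D3(BJ)/def2-SVP; the 4-bromophenyl member's shifts by -0.9 kcal/mol: the difference goes from +1.4 kcal/mol to +1.3 kcal/mol, a change of 0.1 kcal/mol.

In this class, where 166 pairs of 154 reactions are counted, 0.2 kcal/mol is the median size of a difference's change, 0.5 kcal/mol that of a reaction energy's shift; in eight pairs out of ten the change is 0.6 kcal/mol or less; for the 115 pairs that can be ranked at B3LYP/def2-SVP, the ranking at B3LYP-D3(BJ)/def2-SVP is the same in 107, reversed in none and too close to call in 8; that count includes this pair.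

On a further pair from this class, carry the difference at B3LYP/def2-SVP over unchanged; eight times out of ten the difference at B3LYP-D3(BJ)/def2-SVP lies within 0.6 kcal/mol of that; the ranking is kept in 107 of 115 ranked pairs; for a single reaction energy the median shift is 0.5 kcal/mol, two times the difference's 0.2 kcal/mol or more; the counts compare one setting with the other and give no verdict on either level.

In this pair the difference changes by 0.1 kcal/mol, within the rule's 0.6 kcal/mol; at B3LYP/def2-SVP as at B3LYP-D3(BJ)/def2-SVP, the lower reaction energy belongs to the 4-cyanophenyl member.

How often such an estimate holds was counted on some computed cases of the class; for further cases it may hold less often.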